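`CC(=O)/[CH:1]=[N+:3](/C)[O-:8].Cl[C:4]#[CH:9]>>CC(=O)[C@H:1]1[N:3](C)[O:8][C:4](Cl)=[CH:9]1`

`CC(=O)/[CH:1]=[N+:3](/C)[O-:8].CO[C:4]#[CH:9]>>CO[C:4]1=[CH:9][C@@H:1](C(C)=O)[N:3](C)[O:8]1`

The two reactions shown share their class: either one, taken from left to right as drawn, is a 1,3-dipolar cycloaddition of a nitrone to an alkyne.

One group differs between the two drawings: the chloro member has a chlorine atom on C4, and the methoxy member has a methoxy group there, bonded to C4 through its oxygen. On the left-hand side of both stands the same nitrone, with C1 double-bonded to the positively charged N3, and N3 bonded to the negatively charged O8; an acetyl group sits on C1 and a methyl group on N3. Beside it stands the alkyne, with a triple bond between C4 and C9 and a hydrogen on C9. The right-hand side of both is one molecule, a five-membered ring of C1, N3, O8, C4 and C9, with the formal charges gone. Two bonds are new there: C1-C9 and O8-C4. C1-N3 drops to a single bond, and C9-C4 is a double bond on the right where it was triple on the left. The changed group sits on C4 on both sides: on the left on one end of the triple bond, on the right on the ring atom that carries the new bond to O8 and the double bond to C9.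

Right-hand side less left-hand side, taken between the separate, relaxed molecules of the two sides: that is either member's reaction energy; the same structures, those optimised at B3LYP-D3(BJ)/def2-SVP, are used at both levels; a difference of 1.0 kcal/mol or less is too close to call; above that, the lower reaction energy is the more negative or less positive one; neither the kind of energy nor the medium changes: each number is an electronic reaction energy in the gas phase. At B3LYP-D3(BJ)/def2-SVP, -51.1 kcal/mol is computed as the reaction energy of the chloro member, -57.2 kcal/mol as that of the methoxy member; the difference comes to 6.1 kcal/mol, and the lower value belongs to the methoxy member. The chloro member has a reaction energy of -45.6 kcal/mol at B3LYP-D3(BJ)/def2-TZVP, the methoxy member one of -51.1 kcal/mol: the methoxy member is lower in reaction energy by 5.5 kcal/mol. The methoxy member's reaction energy less the chloro member's equals the energy of an exchange on paper, in which the methoxy member's reaction runs forwards and the chloro member's backwards. From B3LYP-D3(BJ)/def2-SVP to B3LYP-D3(BJ)/def2-TZVP, +5.5 kcal/mol is the shift of the chloro member's reaction energy and +6.1 kcal/mol that of the methoxy member's; that takes the difference from -6.1 kcal/mol to -5.5 kcal/mol: a change of 0.6 kcal/mol. Within the class (482 counted pairs from 461 reactions), by size, reaction energies shift by 7.5 kcal/mol in the median and differences change by 0.6 kcal/mol; eight in ten differences change by no more than 1.1 kcal/mol; of 315 pairs with a lower member at B3LYP-D3(BJ)/def2-SVP, that member is still the lower at B3LYP-D3(BJ)/def2-TZVP in 285, the other one in none, and the call is too close in 30; this pair is one of the pairs counted for the class. If a pair is a new one of this class, take the difference at B3LYP-D3(BJ)/def2-TZVP to be its value at B3LYP-D3(BJ)/def2-SVP: within 1.1 kcal/mol of that value eight times out of ten; of the 315 ranked pairs the ranking survives in 285; single reaction energies are shifted at least twice as much, 7.5 kcal/mol against 0.6 kcal/mol in the median; agreement between the two settings is counted; the accuracy of either level is a separate matter. This pair: a change of 0.6 kcal/mol in the difference, within the 1.1 kcal/mol that covers eight pairs in ten; the ranking is the same both times: the methoxy member lies lower at B3LYP-D3(BJ)/def2-SVP and at B3LYP-D3(BJ)/def2-TZVP.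

How often such an estimate holds was counted on some computed cases of the class; for further cases it may hold less often.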